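I start with what is drawn: `O=c1o[cH:3][cH:8][cH:9][cH:7]1.CO/[CH:4]=[CH:1]/C=O>>CO[C@H:4]1[C@@H:7]2C(=O)O[C@@H:3]([CH:8]=[CH:9]2)[C@@H:1]1C=O`. On `CO/[CH:4]=[CH:1]/C=O`, C4 carries the methoxy group and C1 carries the aldehyde group. On `O=c1[cH:7][cH:9][cH:8][cH:3]o1`, C3 is bonded to the ring oxygen and C7 to the lactone carbonyl carbon. I commit to the bonds next. Two bonds form: C7-C4 and C3-C1. C9-C8 rises to a double bond. C4-C1 drops to a single bond, and so do C7-C9 and C8-C3. The lactone bridge stays in the product.

The step drawn here, read from left to right, is a Diels-Alder reaction of a 2-pyrone with an alkene.

What could be foreseen from these structures alone? The forecaster mistook C4 for the nucleophilic end of the alkene, which is in fact C1. It also mistook C7 for the electron-poor end of the ring, which is in fact C3. From those premises, the forecaster judged this matching of polarities to be favourable. The forecaster thought the ring would give up partial delocalization on reacting. It argued that this loss should raise the barrier. It reasoned that the same loss should make the reaction less exothermic than a simple butadiene addition. The forecaster concluded that the reaction should be exothermic despite that cost.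

Now I need an energy, so I fix the convention. What follows is electronic energy at ωB97M-V/def2-TZVP on geometries from B3LYP-D3(BJ)/def2-SVP in the gas phase wherever nothing else is named, with each barrier counted from the separated molecules.

How high is the saddle point? The calculation arrives at a barrier of 26.5 kcal/mol in electronic energy above the separated molecules at ωB97M-V/def2-TZVP//B3LYP-D3(BJ)/def2-SVP in the gas phase. On the height of this climb, the blind forecast of 22.0 kcal/mol for the barrier in electronic energy above the separated molecules at ωB97M-V/def2-TZVP//B3LYP-D3(BJ)/def2-SVP in the gas phase lies 4.5 kcal/mol under the calculated value.

I move the starting point next. The partners can also start as a complex. From there I get a barrier of 33.1 kcal/mol in electronic energy above the complex of the two partners at ωB97M-V/def2-TZVP//B3LYP-D3(BJ)/def2-SVP in the gas phase. How far apart do the two starting points lie? Counted from the complex of the two partners the barrier in electronic energy at B3LYP-D3(BJ)/def2-SVP in the gas phase is 8.2 kcal/mol higher than counted from the separated molecules. Keep basis-set superposition in mind: with a double-zeta basis, partners that sit close use each other's basis functions, so the complex and the saddle point both come out a few kcal/mol too low relative to the separated molecules.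

I keep the geometries now and change only the method. Here is the comparison I want: the barrier in electronic energy above the separated molecules in the gas phase, always with the saddle point and the minima on both sides as optimised at B3LYP-D3(BJ)/def2-SVP, comes to 23.1 kcal/mol at B3LYP-D3(BJ)/def2-SVP, 27.5 kcal/mol at B3LYP-D3(BJ)/def2-TZVP, 23.9 kcal/mol at M06-2X/6-311+G(d,p) and 26.5 kcal/mol at ωB97M-V/def2-TZVP. I take each shift in turn. Going from B3LYP-D3(BJ)/def2-SVP to B3LYP-D3(BJ)/def2-TZVP//B3LYP-D3(BJ)/def2-SVP, in electronic energy in the gas phase, raises the barrier, counted from the separated molecules, by 4.4 kcal/mol. Going from B3LYP-D3(BJ)/def2-SVP to M06-2X/6-311+G(d,p)//B3LYP-D3(BJ)/def2-SVP, in electronic energy in the gas phase, moves the barrier, counted from the separated molecules, by 0.8 kcal/mol, which counts as about the same.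

Solvent comes last. I try the polar medium with both models. Going from the gas phase to a conductor-like polarizable continuum model of acetonitrile at B3LYP-D3(BJ)/def2-SVP, in electronic energy, raises the barrier, counted from the separated molecules, by 1.3 kcal/mol. Going from the gas phase to the SMD (solvation model based on density) continuum model of acetonitrile at B3LYP-D3(BJ)/def2-SVP, in electronic energy, moves the barrier, counted from the separated molecules, by 0.4 kcal/mol, which counts as about the same. Then I try the other medium the same way. Going from the gas phase to a conductor-like polarizable continuum model of toluene at B3LYP-D3(BJ)/def2-SVP, in electronic energy, moves the barrier, counted from the separated molecules, by 0.7 kcal/mol, which counts as about the same. Going from the gas phase to the SMD (solvation model based on density) continuum model of toluene at B3LYP-D3(BJ)/def2-SVP, in electronic energy, moves the barrier, counted from the separated molecules, by 0.7 kcal/mol, which counts as about the same.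

Where does the step lead? I see a reaction energy in electronic energy between the minima at the two ends of the path at B3LYP-D3(BJ)/def2-SVP in the gas phase that comes to -1.4 kcal/mol. I also see a reaction energy in electronic energy between the minima at the two ends of the path at ωB97M-V/def2-TZVP//B3LYP-D3(BJ)/def2-SVP in the gas phase that comes to -9.4 kcal/mol. The calculation adds a reaction energy in electronic energy between the separate, relaxed molecules of the two sides at ωB97M-V/def2-TZVP//B3LYP-D3(BJ)/def2-SVP in the gas phase that comes to -20.2 kcal/mol. The blind forecast of -15.0 kcal/mol for the reaction energy in electronic energy between the separate, relaxed molecules of the two sides at ωB97M-V/def2-TZVP//B3LYP-D3(BJ)/def2-SVP in the gas phase lies 5.2 kcal/mol over the calculated value.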